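Start at the alkyne, `[CH:1]#[C:5]C(C)(C)[Si](C)(C)C`. Its triple bond joins C1 and C5. C1 carries one hydrogen atom, so it is the terminal carbon of the chain. C5 carries a branched carbon, and that carbon bears two methyl groups and a trimethylsilyl group. The two alkyne carbons therefore differ as drawn: a hydrogen atom on one, a large branched substituent on the other. The second molecule, `[Cl:2][C:6][Cl:4]`, is a single carbon, C6, with two chlorine atoms on it, Cl2 and Cl4, and no further substituent.

With labels on the reacting atoms, the whole change is `[Cl:2][C:6][Cl:4].CC(C)([Si](C)(C)C)[C:5]#[CH:1]>>CC(C)([Si](C)(C)C)[C:5]1=[CH:1][C:6]1([Cl:2])[Cl:4]`. As drawn, from left to right, this step is an addition of a singlet carbene to an alkyne (a cyclopropene forms).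

On the right of the arrow, C6 is bonded to both C1 and C5. Two bonds form, C6-C1 and C6-C5. C1-C5, triple on the left, stands double on the right. C1 keeps its hydrogen atom, C5 keeps its branched substituent, and C6 keeps both chlorine atoms. Every atom of the two molecules on the left stands in the single molecule on the right. That molecule holds a ring of three members, and the branched carbon stands outside this ring.

Energies and distances come from the calculation. Unless something else is named, an energy here is an electronic energy at B3LYP-D3(BJ)/def2-SVP in the gas phase and a barrier is counted from the complex of the two partners. The bond orders are of Wiberg's kind, in the IAO basis. The path runs in one stage.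

Where on this path does the transition state lie? The transition state comes at 39% of the stretch of the path in which the bonds change.

What are the distances from C6 to C1 and to C5 at that place? 39% of the way along the stretch of the path in which the bonds change, the electronic energy at B3LYP-D3(BJ)/def2-SVP in the gas phase lies 2.7 kcal/mol above the complex of the two partners; C6-C1 measures 2.50 Å (bond order 0.29), C6-C5 measures 2.15 Å (0.28).

How far have the two new bonds come there in bond order? The two forming bonds have made 25% of their change in bond order at the transition state, on average: by that measure (under 40% early, over 60% late) it is early; where it lies on the way, in per cent of the stretch, is another measure.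

How high is the climb to this saddle point? The climb comes out as a barrier of 2.7 kcal/mol above the complex of the two partners, in electronic energy at B3LYP-D3(BJ)/def2-SVP in the gas phase. Beside it stands a barrier of 5.6 kcal/mol above the complex of the two partners, in electronic energy at ωB97M-V/def2-TZVP//B3LYP-D3(BJ)/def2-SVP in the gas phase.

On the product side of the barrier, what do the distances from C6 to C1 and to C5 become? 99% of the way along the stretch of the path in which the bonds change, the electronic energy at B3LYP-D3(BJ)/def2-SVP in the gas phase lies 54.4 kcal/mol below the complex of the two partners; C6-C1 measures 1.59 Å (bond order 0.96), C6-C5 measures 1.47 Å (0.99).

The point at 99% of that stretch is not the path's end: its energy stands 17.2 kcal/mol above the minimum at the product end of the path. The calculation assigns the step a -71.6 kcal/mol reaction energy between the minima at the two ends of the path, in electronic energy at B3LYP-D3(BJ)/def2-SVP in the gas phase. On the same geometries the more reliable ωB97M-V/def2-TZVP gives this step a reaction energy of -65.7 kcal/mol.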